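A: Take the step as drawn: `c1c(cccc1)-n1c(cc(n1)C(N[C@H]1CC[C@@:2](C)([O:5][C:4](C)=[O:7])[CH2:6]C1)=O)NC(=O)c1c(ccc(-c2c(cc(F)c(N)n2)F)c1)Cl>>[OH:7][C:4](=[O:5])C.N([C@@H]1C[CH:6]=[C:2](CC1)C)C(=O)c1cc(NC(c2cc(ccc2Cl)-c2nc(c(cc2F)F)N)=O)n(n1)-c1ccccc1`. C2 is a ring carbon that carries a methyl group and the acetate oxygen O5. Its ring neighbour C6 is a methylene carbon bearing H6. C4 is the acetate carbon, with a methyl group, O5 and the carbonyl oxygen O7.

B: Which bonds have to change?

A: O7-H6 forms, and O5-C2 and C6-H6 break. In the products, C4-O7 becomes single, C4-O5 becomes a double bond, and C2-C6 becomes a double bond.

A: As drawn, the step is a loss of acetic acid from an acetate.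

B: What should one expect from the structures alone?

A: The forecaster reasoned that tertiary C2 could support substantial positive charge. It pictured a transition state resembling an ion pair. The forecaster expected O5-C2 to stretch strongly. H6 should sit in mid-transfer, roughly shared or somewhat closer to C6.

B: And the energy?

A: The forecaster judged that a tertiary centre should make the step easier, but that charge separation should stay costly in the gas phase. It reasoned that the cyclic transition state should freeze few rotations, so the entropy term should change the barrier only slightly.

B: On to the saddle point. How long are the reacting bonds there?

A: The optimised structure has lengths of 1.53 Å for O7-H6 and 2.26 Å for O5-C2 and 1.21 Å for C6-H6 at the saddle. Beside these stand an O5-C2 distance of 1.47 Å at the path's start and a C6-H6 distance of 1.09 Å at the reactant end. The new bond shows O7-H6 measuring 0.98 Å in the path's last minimum.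

B: What of the new bond to O7?

A: The blind forecast of 1.33 Å for O7-H6 at the saddle point is 0.20 Å shorter than the calculated value.

B: And the bond to C2?

A: The guess of 2.40 Å for O5-C2 is 0.14 Å longer than the calculated value. Now the bonding itself. The bond orders are Wiberg's, computed with GFN2-xTB. For the bonds that form and break, the calculation shows O7-H6 with a bond order of 0.21 at the saddle point, O5-C2 with a bond order of 0.18 and C6-H6 with a bond order of 0.60.

B: And around C4 and in the ring?

A: The saddle point has C4-O7 with a bond order of 1.47 and C4-O5 with a bond order of 1.45. The ring bond shows C2-C6 with a bond order of 1.30.

B: How high is the barrier?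

A: The neural network potential OrbMol v2 provided the energies and structures. The potential approximates ωB97M-V/def2-TZVPD. A small network taught on similar steps at the potential's target DFT level corrected each electronic energy. The measure is gas-phase free energy (low modes after Grimme, 298 K, 1 atm), from the reactant-side minimum. The step requires a 34.2 kcal/mol barrier. The blind forecast of 38.0 kcal/mol for the barrier lies 3.8 kcal/mol over the calculated value. The barrier is that of one starting conformer.

B: Where does the step finish?

A: The step as drawn has a reaction energy of -1.9 kcal/mol from start to end of the path, with the products together as one complex. The drawing leaves out a hydrogen bond from a hydrogen on nitrogen to O5, present at all three points. The thermal terms stem from the potential without the correction.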